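At the reactant end of the path every bond is still as drawn on the left of this reaction: `[N-:7]=[N+:8]=[O:5].C/[CH:1]=[CH:3]/C1OCCO1>>C[C@@H:1]1[N:7]=[N:8][O:5][C@H:3]1C1OCCO1`. The left side holds two molecules. In nitrous oxide the chain runs N7, N8, O5, and both of its bonds are drawn double, with a negative formal charge on N7 and a positive one on N8. In the alkene, C1 and C3 are joined by the double bond and each carries one hydrogen. C1 also carries a methyl group, and C3 carries a five-membered ring that holds two oxygen atoms. As drawn, from left to right, this step is a 1,3-dipolar cycloaddition of nitrous oxide to an alkene.

Reading across to the right side, two bonds form: O5-C3 and N7-C1. O5 goes to C3, the carbon with the ring, and N7 goes to C1, the carbon with the methyl group. The new ring holds C1, N7, N8, O5 and C3, five atoms, with N8 between N7 and O5. C3-C1 drops to a single bond, and O5-N8 drops to a single bond. The drawn product carries no formal charge on N7 or N8.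

The drawing leaves open the energy of this change and the place of its highest point on the path. The setting, unless another is named: electronic energy, B3LYP-D3(BJ)/def2-SVP, the gas phase, with a barrier measured from the complex of the two partners. Throughout, by bond order is meant the Wiberg bond order in the IAO basis.

The pairs of atoms to look at are O5 with C3 and N7 with C1. In the calculation, once 3% of the stretch of the path in which the bonds change lies behind, the electronic energy at B3LYP-D3(BJ)/def2-SVP in the gas phase has come to 15.8 kcal/mol above the complex of the two partners; O5-C3 measures 2.44 Å (bond order 0.05), N7-C1 measures 2.44 Å (0.06).

Where on the path does the transition state lie? The transition state comes at 45% of the stretch of the path in which the bonds change. Judged by how far the bond changes have come, the transition state is early.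

How high is that transition state? The calculation gives a 28.0 kcal/mol barrier in electronic energy above the complex of the two partners at B3LYP-D3(BJ)/def2-SVP in the gas phase. Beside it stands a 31.9 kcal/mol barrier in electronic energy above the complex of the two partners at ωB97M-V/def2-TZVP//B3LYP-D3(BJ)/def2-SVP in the gas phase.

Along the path the bonds change in one stage. What do O5-C3 and N7-C1 look like beyond the transition state? Once 96% of the stretch of the path in which the bonds change lies behind, the electronic energy at B3LYP-D3(BJ)/def2-SVP in the gas phase has come to 1.1 kcal/mol above the complex of the two partners; O5-C3 measures 1.57 Å (bond order 0.85), N7-C1 measures 1.54 Å (0.93). The point at 96% of that stretch is not the path's end: its energy stands 7.0 kcal/mol above the minimum at the product end of the path. For the step the calculation finds a -5.9 kcal/mol reaction energy in electronic energy between the minima at the two ends of the path at B3LYP-D3(BJ)/def2-SVP in the gas phase.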